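How do I follow this sulfine and this alkene along the reaction path, from the two partners onward?

Start with the two partners as drawn, and read the drawing atom by atom with me: `CC(C)/[CH:7]=[S+:1]/[O-:3].CC/[CH:4]=[CH:5]/C>>CC[C@@H:4]1[O:3][S:1][C@@H:7](C(C)C)[C@H:5]1C`.

The step drawn here, read from left to right, is a 1,3-dipolar cycloaddition of a sulfine (a thiocarbonyl oxide) to an alkene.

In `CC(C)/[CH:7]=[S+:1]/[O-:3]`, C7 carries an isopropyl group and one hydrogen and is double-bonded to S1. S1 bears the formal positive charge, and O3, bonded to S1, bears the formal negative charge. In `CC/[CH:4]=[CH:5]/C`, C4 carries an ethyl group, C5 carries a methyl group, and a double bond joins the two.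

Now compare that with the other side of the arrow, `CC[C@@H:4]1[O:3][S:1][C@@H:7](C(C)C)[C@H:5]1C`. Two bonds form, C7-C5 and O3-C4, and a ring of five atoms closes: O3, S1, C7, C5 and C4. S1 stays bonded to both C7 and O3 and sits between them in the ring. C7-S1 drops to a single bond, and so does C5-C4. The formal charges on S1 and O3 are absent from the drawn ring. The ethyl-bearing carbon now stands next to oxygen, and the methyl-bearing carbon next to C7. This path runs through the endo transition state, with the methyl group as the reference group.

A drawing gives you all of that, and it leaves the energies open, so here we turn to the calculation. For the numbers ahead, barriers are counted from the complex of the two partners; unless something else is named they are given in electronic energy, in the gas phase, at B3LYP-D3(BJ)/def2-SVP. Also, charges are IAO charges and bond orders are Wiberg bond orders in the IAO basis.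

Keep your eye on two pairs of atoms: C7 and C5, and O3 and C4.

At 1% of the stretch of the path in which the bonds change the electronic energy at B3LYP-D3(BJ)/def2-SVP in the gas phase is 6.2 kcal/mol above the complex of the two partners, with C7-C5 at 2.71 Å (bond order 0.06), O3-C4 at 2.62 Å (0.06).

Along the path the bonds change in one stage.

Where on this path does the transition state lie?

The transition state lies at 46% of the stretch of the path in which the bonds change.

How high is that saddle?

The calculation finds a 15.0 kcal/mol barrier in electronic energy above the complex of the two partners at B3LYP-D3(BJ)/def2-SVP in the gas phase.

Beside it stands a 23.1 kcal/mol barrier in electronic energy above the complex of the two partners at ωB97M-V/def2-TZVP//B3LYP-D3(BJ)/def2-SVP in the gas phase.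

How far have the bond changes come at that saddle?

Judged by how far the bond changes have come at the transition state, 36% on average (under 40% early, over 60% late), the transition state is early; the per cent of the stretch says where it lies on the way, which is another measure.

Now stay with the same pairs of atoms, C7 and C5, and O3 and C4, on the product side of the saddle.

At 98% of the stretch of the path in which the bonds change the electronic energy at B3LYP-D3(BJ)/def2-SVP in the gas phase is 23.2 kcal/mol below the complex of the two partners, with C7-C5 at 1.62 Å (bond order 0.96), O3-C4 at 1.61 Å (0.86).

At 98% of that stretch the path is not yet at its end: the energy there lies 11.2 kcal/mol above the minimum at the product end of the path.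

The calculation gives a -34.4 kcal/mol reaction energy in electronic energy between the minima at the two ends of the path at B3LYP-D3(BJ)/def2-SVP in the gas phase. Oxidised sulfur needs a larger basis than def2-SVP. B3LYP-D3(BJ)/def2-SVP puts this step's reaction energy too low: on the same geometries ωB97M-V/def2-TZVP gives -29.3 kcal/mol.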